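The step is drawn as `N#C[C@H]1C[CH2:3][O:6]1>>[H][H].N#C[C@H]1C[C-:3]=[O+:6]1`. C3 is a methylene carbon of the ring: it carries the two hydrogens H3a and H3b and is bonded to O6 and to a second ring methylene carbon. O6 is the oxygen of an oxetane, a four-membered ring of one oxygen and three carbons. Its other neighbour is the ring carbon that bears the cyano group and one hydrogen, the stereocentre of the molecule. The cyano group thus stands on neither reacting atom; it sits on the carbon next to O6, on the far side of the oxygen from C3. By its class are meant the steps of two public data sets, computed anew, that share its pattern of bonds formed, broken and changed in order between the same elements.

The reactant is a single molecule, and the step takes both hydrogens from one carbon. C3-H3a breaks and C3-H3b breaks. H3a-H3b forms, and the two hydrogens leave as a molecule of dihydrogen. C3-O6 rises to a double bond. At the saddle point H3a, H3b and C3 form a three-membered ring, and C3-O6 lies outside that ring. The organic product keeps the four-membered ring. In it C3 bears no hydrogen and a formal negative charge, and O6 bears a formal positive charge. The bond from C3 to its methylene neighbour, the bond from O6 to the carbon with the cyano group, the cyano group itself and the stereocentre are all drawn as they were in the reactant.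

Geometries from B3LYP-D3(BJ)/def2-SVP; on them electronic energies in the gas phase, barriers from the minimum at the reactant end of the path. At M06-2X/def2-TZVP this step's barrier is 96.2 kcal/mol, at ωB97M-V/def2-TZVP 93.4 kcal/mol: a move by -2.8 kcal/mol. Its class, 75 steps computed alike, has a median of -2.8 kcal/mol for that change, with eight of ten from -3.0 kcal/mol to -2.5 kcal/mol: this step lies inside that span. What to allow for on a next step of this class computed alike: 0.3 kcal/mol around the barrier at M06-2X/def2-TZVP with the class's median added, as in eight of ten or more of these steps. For this step the sum is 93.4 kcal/mol and the barrier at ωB97M-V/def2-TZVP 93.4 kcal/mol: 0.0 kcal/mol apart, within the allowance; without the median added the miss is 2.8 kcal/mol; this step is one of the 75 steps counted.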